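The cyclobutyl member is `CN1[CH2:1][C:3](C2CCC2)=[C:6](C)[CH2:5]1>>Cn1[cH:1][c:3](C2CCC2)[c:6](C)[cH:5]1.[H][H]`, and the 4-nitrophenyl member is `CN1[CH2:1][C:3](c2ccc([N+](=O)[O-])cc2)=[C:6](C)[CH2:5]1>>Cn1[cH:1][c:3](-c2ccc([N+](=O)[O-])cc2)[c:6](C)[cH:5]1.[H][H]`. The pair shown is made of two reactions of a single class: from left to right as drawn, a loss of dihydrogen from a five-membered ring (a 1,4-elimination across the ring) each time.

Both left-hand sides hold a single five-membered ring of one nitrogen and four carbons, with a methyl group on the nitrogen. Both right-hand sides hold a pyrrole ring that bears the same methyl group, beside one molecule of dihydrogen. In each left-hand molecule, C1 and C5 are the two ring carbons joined to the nitrogen, with H1 on C1 and H5 on C5, while C3 and C6 share the ring's one double bond and C6 bears a methyl group.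

The right-hand side has a bond that the left-hand side has not: H1-H5 forms. H1-C1 breaks, and C5-H5 breaks. With the double bonds of the pyrrole ring written out, C1-C3 rises to a double bond, C6-C5 rises to a double bond, and C3-C6 drops to a single bond.

The one changed group stands on C3 on both sides, directly on an atom whose ring bonds change, and C3 is next to C1. In the cyclobutyl member it is a saturated four-membered carbon ring, joined to C3 through one ring carbon. In the 4-nitrophenyl member it is a benzene ring, also joined to C3 through one ring carbon. The nitro group stands further off, at the para position of that benzene ring.

Either member's reaction energy is a difference between the separate, relaxed molecules of the two sides: right-hand side less left-hand side; in the solvent model no structure is relaxed again: reactants and products stand as optimised in the gas phase; reaction energies are ranked with their signs, the more negative being the lower, and not ranked at 1.0 kcal/mol or less apart; the reaction energies compared are electronic ones, from the single level B3LYP-D3(BJ)/def2-SVP. For the reaction energy in the gas phase the calculation returns 6.8 kcal/mol for the cyclobutyl member and 5.0 kcal/mol for the 4-nitrophenyl member; the two differ by 1.8 kcal/mol, with the 4-nitrophenyl member the lower. The reaction energies in a conductor-like polarizable continuum model of acetonitrile are 5.4 kcal/mol (the cyclobutyl member) and 3.1 kcal/mol (the 4-nitrophenyl member): the 4-nitrophenyl member is lower in reaction energy by 2.3 kcal/mol. The difference, the 4-nitrophenyl member's reaction energy less the cyclobutyl member's, is itself a reaction energy: that of a formal exchange, the 4-nitrophenyl member's reaction run forwards and the cyclobutyl member's run backwards. From the gas phase to the conductor-like model of acetonitrile, -1.4 kcal/mol is the shift of the cyclobutyl member's reaction energy and -1.9 kcal/mol that of the 4-nitrophenyl member's; the difference was -1.8 kcal/mol and becomes -2.3 kcal/mol: a change of 0.5 kcal/mol. For this class the count runs over 213 pairs, which draw on 178 reactions: a pair's difference changes by a median of 0.1 kcal/mol, against 1.1 kcal/mol for a reaction energy alone, both as sizes; in eight pairs out of ten the change is 0.3 kcal/mol or less; of 88 pairs with a lower member in the gas phase, that member is still the lower in the conductor-like model of acetonitrile in 82, the other one in none, and the call is too close in 6; this pair was itself counted. Looking ahead to the next pair of this class, take the difference as it stands in the gas phase and use that value in the conductor-like model of acetonitrile: eight pairs out of ten stay within 0.3 kcal/mol; the ranking is kept in 82 of 88 ranked pairs; single reaction energies are shifted at least twice as much, 1.1 kcal/mol against 0.1 kcal/mol in the median; the accuracy of the continuum model is not what these counts test. The rule, applied to this pair, misses by 0.5 kcal/mol, outside the 0.3 kcal/mol allowed; the 4-nitrophenyl member stays the lower member, in the gas phase and in the conductor-like model of acetonitrile.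

How often such an estimate holds was counted on some computed cases of the class; for further cases it may hold less often.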